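As a bench chemist I start with what hangs on the reacting atoms. In the alkene `N#CC[CH:6]=[CH2:9]`, C9 is a bare methylene end, while C6 carries one hydrogen and a methylene group that holds the cyano group. In the peracid `CC(C)[C:10](=[O:7])[O:2][OH:5]`, C10 carries an isopropyl group, a double bond to O7 and a single bond to O2; O2 is joined to O5, and O5 holds H5. The whole change as drawn is `N#CC[CH:6]=[CH2:9].CC(C)[C:10](=[O:7])[O:2][OH:5]>>N#CC[C@@H:6]1[CH2:9][O:5]1.CC(C)[C:10]([OH:7])=[O:2]`. As drawn, from left to right, this step is an epoxidation of an alkene by a peracid (the Prilezhaev reaction).

On the alkene side, C9-O5 and C6-O5 form and C9-C6 drops to a single bond. The product `N#CC[C@@H:6]1[CH2:9][O:5]1` carries a three-membered ring, and the cyano group stays where it was. On the peracid side, O5-O2 breaks, O5-H5 breaks and H5-O7 forms. C10-O7 drops to a single bond and O2-C10 rises to a double bond, which gives the acid `CC(C)[C:10](=[O:2])[OH:7]`. So O5 goes over to the alkene and H5 goes over to O7.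

That much any chemist can draw. What the drawing leaves open is the height of the climb, its position and the sequence of these bond changes. To put figures on it, the level is B3LYP-D3(BJ)/def2-SVP in the gas phase, the energies are given in electronic energy and a barrier is counted from the complex of the two partners, unless something else is named. For the bonds, the bond orders are of Wiberg's kind, in the IAO basis.

Start with O5 and its two new partners, C9 and C6, and with H5 and O5-O2 alongside them. In the calculation, at 26% of the stretch of the path in which the bonds change, the electronic energy at B3LYP-D3(BJ)/def2-SVP in the gas phase is 18.7 kcal/mol above the complex of the two partners, with C9-O5 at 2.30 Å (bond order 0.16), C6-O5 at 2.13 Å (0.18), H5-O7 at 1.62 Å (0.14), O5-H5 at 1.00 Å (0.72), O5-O2 at 1.68 Å (0.72). The path has a single stage.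

Where does the transition state lie? The transition state is reached at 45% of the stretch of the path in which the bonds change. How high is the pass at that position? The climb comes out as a barrier of 22.1 kcal/mol at B3LYP-D3(BJ)/def2-SVP in the gas phase, in electronic energy, above the complex of the two partners, next to a barrier of 31.7 kcal/mol at ωB97M-V/def2-TZVP//B3LYP-D3(BJ)/def2-SVP in the gas phase, in electronic energy, above the complex of the two partners. How far have the bond changes come there? Judged by how far the bond changes have come at the transition state, 31% on average (under 40% early, over 60% late), the transition state is early; the per cent of the stretch says where it lies on the way, which is another measure. Which of the two bonds on O5 has come further at that point? O5-O2 is further along than O5-H5 at the transition state.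

Do these bonds change together or one after the other? Along the path O5-O2 changes before O5-H5, and along the path C6-O5 changes before H5-O7. Where along the stretch do O5-O2 and O5-H5 each reach the middle of their change? O5-O2 has made half of its change by 46% of the stretch of the path in which the bonds change, and O5-H5 has made half of its change by 78% of that stretch. Along the path H5-O7 and O5-H5 change together.

Now take O5-H5 and H5-O7 again, the two bonds that carry H5 across, and O5-O2 beside them. At 74% of the stretch of the path in which the bonds change, the electronic energy at B3LYP-D3(BJ)/def2-SVP in the gas phase is 10.1 kcal/mol above the complex of the two partners, with C9-O5 at 1.87 Å (bond order 0.63), C6-O5 at 1.66 Å (0.72), H5-O7 at 1.37 Å (0.35), O5-H5 at 1.16 Å (0.51), O5-O2 at 2.12 Å (0.16). From the point at 74% of that stretch the energy has 63.4 kcal/mol yet to fall to the minimum at the product end of the path. The calculation gives a reaction energy of -53.3 kcal/mol at B3LYP-D3(BJ)/def2-SVP in the gas phase, in electronic energy, between the minima at the two ends of the path.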